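The bonds to make and to break can be read straight from the drawing: `C/[N+:3]([O-:4])=[CH:6]/C#N.COC(=O)[C:1]#[N:8]>>COC(=O)[C:1]1=[N:8][C@@H:6](C#N)[N:3](C)[O:4]1`. The step drawn here, read from left to right, is a 1,3-dipolar cycloaddition of a nitrone to a cyano group. C6-N8 and O4-C1 are the two new bonds, and no bond is cut outright. In the nitrone, N3 carries a methyl group and a formal positive charge, O4 carries the formal negative charge, and N3 is doubly bonded to C6. C6 holds one hydrogen and a cyano group of its own. The other molecule is a methyl ester whose carbonyl carbon is attached to C1, the carbon of a second cyano group, with N8 as the nitrogen of that group. C6-N3 drops to a single bond. N8-C1, a triple bond in the reactant, stands as a double bond in the product. The product is a five-membered ring of C1, N8, C6, N3 and O4, with no formal charges. In it, C1 bears the ester group, N3 keeps its methyl group, and C6 is a stereocentre, drawn as one configuration, with its hydrogen and cyano group. Every barrier is taken from the separated molecules; no structure was relaxed in a solvent model: each such model acts on the gas-phase geometries as they are; all barriers rest on electronic energies from B3LYP-D3(BJ)/def2-SVP. The barrier of this step is 12.3 kcal/mol in the gas phase, 16.0 kcal/mol in a conductor-like polarizable continuum model of acetonitrile, a shift of +3.7 kcal/mol with the change of medium. In the class as counted, 57 steps, the same change of medium shifts the barrier by +4.1 kcal/mol in the median, and by +1.6 kcal/mol to +6.2 kcal/mol in eight of ten; this step belongs to those counted and lies within that span. Where a further step of this class comes in, the barrier in the gas phase plus 4.1 kcal/mol serves as the estimate of the one in the conductor-like model of acetonitrile, in most cases within 2.5 kcal/mol, the farthest that the span runs from its median; what the margin covers is the shift's spread among the counted steps, not a model's error; with 2.5 kcal/mol of margin on 4.1 kcal/mol, eight cases of ten share the sign of the shift, while its size runs from +1.6 kcal/mol to +6.2 kcal/mol: which way is settled, how far is not. This step's barrier by the rule is 12.3 kcal/mol plus 4.1 kcal/mol, which is 16.4 kcal/mol; the barrier computed in the conductor-like model of acetonitrile is 16.0 kcal/mol, a distance of 0.4 kcal/mol, inside the margin; with nothing added the gap would be 3.7 kcal/mol.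

How often such an estimate holds was counted on some computed cases of the class; for further cases it may hold less often.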